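Let's start by reading the drawing, and take the methyl member as our model: `CS[C:3]1=[CH:1][C@:6]2(C)[CH:4]=[CH:11][C@H:10]1[C:8](=O)[O:5]2`. What sits on the reacting atoms? C6 carries the group that varies, and it is also bonded to the ring oxygen O5. C10 carries a hydrogen and the carbonyl carbon C8, and C8 is joined to O5. Right next to C10 stands C3, which bears a sulfur atom with a methyl group on it and is double-bonded to C1. C1 links C3 to C6, and the double bond between C4 and C11 joins C6 to C10 on the other side. You are looking at a six-membered carbon ring, bridged by the carbonyl carbon and its oxygen.

What happens to it? Here is the reaction as drawn: `CS[C:3]1=[CH:1][C@:6]2(C)[CH:4]=[CH:11][C@H:10]1[C:8](=O)[O:5]2>>CS[c:3]1[cH:10][cH:11][cH:4][c:6](C)[cH:1]1.O=[C:8]=[O:5]`. Two bonds break in the same step, C10-C8 and C6-O5. The bridge leaves as carbon dioxide, and the six-membered ring stays behind as a benzene ring.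

What differs from member to member? Only the group on C6. Alongside the methyl member you have the trifluoromethyl member `CS[C:3]1=[CH:1][C@@:6]2(C(F)(F)F)[CH:4]=[CH:11][C@@H:10]1[C:8](=O)[O:5]2`, the phenyl member `CS[C:3]1=[CH:1][C@:6]2(c3ccccc3)[CH:4]=[CH:11][C@H:10]1[C:8](=O)[O:5]2` and the methoxy member `CO[C@@:6]12[CH:4]=[CH:11][C@@H:10]([C:8](=O)[O:5]1)[C:3](SC)=[CH:1]2`. So the variation sits directly on an atom of a breaking bond, C6-O5. How would you group them? Look at the atom attached to C6. In the methyl, trifluoromethyl and phenyl members it is a carbon, and in the methoxy member it is an oxygen. Among the three carbons, the one in the phenyl member belongs to a ring, and the one in the trifluoromethyl member bears three fluorines.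

Now we need energies, and one convention covers them: what follows is electronic energy at ωB97M-V/def2-TZVP on geometries from B3LYP-D3(BJ)/def2-SVP in the gas phase wherever nothing else is named, with each barrier counted from the minimum at the reactant end of the path. How high is the barrier in each member? In the calculation, in rising order of the barrier in electronic energy above the minimum at the reactant end of the path at ωB97M-V/def2-TZVP//B3LYP-D3(BJ)/def2-SVP in the gas phase: the methoxy member, 8.6 kcal/mol; the phenyl member, 13.7 kcal/mol; the methyl member, 14.8 kcal/mol; the trifluoromethyl member, 20.2 kcal/mol. Across the series, that comes to a range of 11.6 kcal/mol between the lowest and the highest value of the barrier in electronic energy above the minimum at the reactant end of the path at ωB97M-V/def2-TZVP//B3LYP-D3(BJ)/def2-SVP in the gas phase in the series.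

Next, the geometry of the saddle point. How long is C6-O5 there? In rising order of the length of C6-O5 at the transition state: the methoxy member, 1.88 Å, and the phenyl member, 1.90 Å, about the same; the methyl member, 1.94 Å, and the trifluoromethyl member, 1.94 Å, about the same. Does this length go along with the barrier here?

Among the four members, in every pair that differs in both, the lower barrier in electronic energy above the minimum at the reactant end of the path at ωB97M-V/def2-TZVP//B3LYP-D3(BJ)/def2-SVP in the gas phase goes with the shorter C6-O5 distance at the transition state; in two further pairs the barrier differs though that distance does not.

Now turn to C10-C8, the other breaking bond. You find a C10-C8 distance of 1.62 Å at the transition state of the methoxy member and a C10-C8 distance of 1.64 Å at the transition state of the phenyl member. Beside them stand a C10-C8 distance of 1.67 Å at the transition state of the methyl member and a C10-C8 distance of 1.72 Å at the transition state of the trifluoromethyl member. Does this distance go along with the barrier here?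

Among the four members, in every pair that differs in both, the lower barrier in electronic energy above the minimum at the reactant end of the path at ωB97M-V/def2-TZVP//B3LYP-D3(BJ)/def2-SVP in the gas phase goes with the shorter C10-C8 distance at the transition state; in two further pairs the barrier differs though that distance does not.

Distances are one measure, and bond orders are another. Bond orders are Wiberg bond orders in the IAO basis, at B3LYP-D3(BJ)/def2-SVP. Which of the two breaking bonds has come further in each member? In the calculation, at the transition state of the methoxy member, C6-O5 is further along than C10-C8, and C6-O5 is further along than C10-C8 at the transition state of the phenyl member. For the remaining pair, at the transition state of the methyl member, C10-C8 is less advanced than C6-O5, and at the transition state of the trifluoromethyl member, C10-C8 is less advanced than C6-O5.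

And how far has the pair of bonds come overall? On average the two breaking bonds stand at 28% of their change in bond order at the transition state of the methoxy member, and on average the two breaking bonds stand at 30% of their change in bond order at the transition state of the phenyl member. On average the two breaking bonds stand at 34% of their change in bond order at the transition state of the methyl member, and on average the two breaking bonds stand at 39% of their change in bond order at the transition state of the trifluoromethyl member. Where does that place the saddle point on the path? The transition state is early in all four members.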